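The reaction as drawn is `C/[CH:3]=[CH:4]\[CH:2]=[CH2:5].CC/[CH:6]=[N:9]/C>>CC[C@H:6]1[CH2:5][CH:2]=[CH:4][C@H:3](C)[N:9]1C`. On the diene, a methyl group sits on C3, and C5 is a bare methylene end with no substituent. On the other partner, an ethyl group sits on C6 and a methyl group on N9, so both ends of the C6-N9 double bond carry a carbon group. The step drawn here, read from left to right, is a hetero-Diels-Alder reaction of a diene with a heterodienophile. Two bonds form, C5-C6 and C3-N9, and a six-membered ring closes that holds N9 and five carbons. C6-N9 drops to a single bond. C5-C2 and C4-C3 also drop to single bonds, while C2-C4 rises to a double bond. The transition state has the endo shape, with ethyl as the reference group, and its reacting atoms form a ring of six atoms.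

What value does the barrier of this one saddle point take? What becomes of that value when the kind of energy changes, and what becomes of it when the zero of the count moves? The level is ωB97M-V/def2-TZVP//B3LYP-D3(BJ)/def2-SVP in the gas phase, the energies are given in electronic energy and a barrier is counted from the separated molecules, unless something else is named. The starting value in this convention is a barrier of 35.6 kcal/mol in electronic energy above the separated molecules at ωB97M-V/def2-TZVP//B3LYP-D3(BJ)/def2-SVP in the gas phase. The next rung on the ladder of energies is a barrier of 37.8 kcal/mol in electronic energy with zero-point energy above the separated molecules at ωB97M-V/def2-TZVP//B3LYP-D3(BJ)/def2-SVP in the gas phase. Then comes a barrier of 36.7 kcal/mol in enthalpy above the separated molecules at ωB97M-V/def2-TZVP//B3LYP-D3(BJ)/def2-SVP in the gas phase. The step to thermal corrections with entropy brings a barrier of 51.8 kcal/mol in free energy (harmonic, 1 atm) above the separated molecules at ωB97M-V/def2-TZVP//B3LYP-D3(BJ)/def2-SVP in the gas phase.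

The treatment of low modes after Grimme gives each vibration an entropy between that of a harmonic oscillator and that of a free rotor, nearer the rotor the softer the vibration, while zero-point energy and enthalpy stay harmonic. Applied to this saddle point, it yields a barrier of 52.0 kcal/mol in free energy (low modes after Grimme, 1 atm) above the separated molecules at ωB97M-V/def2-TZVP//B3LYP-D3(BJ)/def2-SVP in the gas phase. A change of standard state leads to a barrier of 49.9 kcal/mol in free energy (harmonic, 1 M) above the separated molecules at ωB97M-V/def2-TZVP//B3LYP-D3(BJ)/def2-SVP in the gas phase. The same change, applied to the treatment of low modes, leads to a barrier of 50.1 kcal/mol in free energy (low modes after Grimme, 1 M) above the separated molecules at ωB97M-V/def2-TZVP//B3LYP-D3(BJ)/def2-SVP in the gas phase. On the geometry level alone, the barrier, counted from the separated molecules, rises by 14.3 kcal/mol when free energy (harmonic, 1 M) takes the place of electronic energy at B3LYP-D3(BJ)/def2-SVP in the gas phase.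

From where is the climb counted? The two partners also form a complex, and this minimum at the reactant end of the path is a second zero. Measured from it, the saddle point has a barrier of 37.3 kcal/mol in electronic energy above the complex of the two partners at ωB97M-V/def2-TZVP//B3LYP-D3(BJ)/def2-SVP in the gas phase. The same zero gives a barrier of 42.7 kcal/mol in free energy (harmonic, 1 M) above the complex of the two partners at ωB97M-V/def2-TZVP//B3LYP-D3(BJ)/def2-SVP in the gas phase.

How far apart do the two zeros lie? Counted from the complex of the two partners the barrier in electronic energy at B3LYP-D3(BJ)/def2-SVP in the gas phase is 2.7 kcal/mol higher than counted from the separated molecules. Keep basis-set superposition in mind: with a double-zeta basis, partners that sit close use each other's basis functions, so the complex and the saddle point both come out a few kcal/mol too low relative to the separated molecules.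

Where does the step lead? It ends at the ring `CC[C@H]1CC=C[C@H](C)N1C`. The path has a reaction energy that comes to -26.1 kcal/mol in electronic energy between the minima at the two ends of the path at B3LYP-D3(BJ)/def2-SVP in the gas phase. The step has a reaction energy that comes to -28.1 kcal/mol in electronic energy between the minima at the two ends of the path at ωB97M-V/def2-TZVP//B3LYP-D3(BJ)/def2-SVP in the gas phase.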